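`Cl[C:6]1=[CH:8]C[CH:2]=[CH:3]1.FC(F)(F)[CH:1]=[O:4]`

Let us start with the bonds. Two new bonds form between the partners: C2-C1 forms and C8-O4 forms. Inside the ring of `Cl[C:6]1=[CH:8]C[CH:2]=[CH:3]1`, C2-C3 drops to a single bond, C6-C8 drops to a single bond, and C3-C6 rises to a double bond. In the aldehyde `FC(F)(F)[CH:1]=[O:4]`, C1-O4 drops to a single bond. The reacting atoms close a ring of six at the transition state, in the exo shape, and we end at `FC(F)(F)[C@H:1]1[C@H:2]2C[C@H:8]([C:6](Cl)=[CH:3]2)[O:4]1`.

How high is the barrier? And which number do we mean when we say that word? We fix a convention before anything goes on the board: what follows is electronic energy at ωB97M-V/def2-TZVP on geometries from B3LYP-D3(BJ)/def2-SVP in the gas phase wherever nothing else is named, with each barrier counted from the separated molecules. In that convention the saddle point comes with a barrier of 14.4 kcal/mol in electronic energy above the separated molecules at ωB97M-V/def2-TZVP//B3LYP-D3(BJ)/def2-SVP in the gas phase.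

Now we walk through the kinds of energy and keep the zero where it is. With the vibrations at rest included, we write a barrier of 16.5 kcal/mol in electronic energy with zero-point energy above the separated molecules at ωB97M-V/def2-TZVP//B3LYP-D3(BJ)/def2-SVP in the gas phase. Next on the board stands a barrier of 15.7 kcal/mol in enthalpy above the separated molecules at ωB97M-V/def2-TZVP//B3LYP-D3(BJ)/def2-SVP in the gas phase. What happens on the way to free energy? The computed value is a barrier of 30.1 kcal/mol in free energy (harmonic, 1 atm) above the separated molecules at ωB97M-V/def2-TZVP//B3LYP-D3(BJ)/def2-SVP in the gas phase. We treat the low modes differently and obtain a barrier of 30.6 kcal/mol in free energy (low modes after Grimme, 1 atm) above the separated molecules at ωB97M-V/def2-TZVP//B3LYP-D3(BJ)/def2-SVP in the gas phase.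

The standard state is the reference concentration or pressure assigned to every species, and for dissolved species the convention is one mole per litre. Back with the harmonic treatment, in that state, the calculation finds a barrier of 28.2 kcal/mol in free energy (harmonic, 1 M) above the separated molecules at ωB97M-V/def2-TZVP//B3LYP-D3(BJ)/def2-SVP in the gas phase.

From where do we count? We move the starting point of the count and write on the board a barrier of 19.7 kcal/mol in electronic energy above the complex of the two partners at ωB97M-V/def2-TZVP//B3LYP-D3(BJ)/def2-SVP in the gas phase. The free energy from the same zero appears as a barrier of 24.1 kcal/mol in free energy (harmonic, 1 atm) above the complex of the two partners at ωB97M-V/def2-TZVP//B3LYP-D3(BJ)/def2-SVP in the gas phase. How far apart do the two zeros lie on the level of the geometries? There, counted from the complex of the two partners the barrier in electronic energy at B3LYP-D3(BJ)/def2-SVP in the gas phase is 8.0 kcal/mol higher than counted from the separated molecules. Keep basis-set superposition in mind: with a double-zeta basis, partners that sit close use each other's basis functions, so the complex and the saddle point both come out a few kcal/mol too low relative to the separated molecules.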